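`C=[C:9]=[O:2].CC(C)(C)[CH:5]=[C:6]=O`

Study notes, the mixed ketene pair.

C5 carries a tert-butyl group and one hydrogen, and its neighbour C6 carries a doubly bonded oxygen. C9 carries a methylene group on one side and O2 on the other, and O2 is a terminal oxygen with nothing else on it. The reaction as drawn: `C=[C:9]=[O:2].CC(C)(C)[CH:5]=[C:6]=O>>C=[C:9]1[O:2][C:6](=O)[C@@H:5]1C(C)(C)C`. The step drawn here, read from left to right, is a [2+2] cycloaddition of two ketenes to a 4-alkylidene beta-lactone (the diketene type).

The parent ketene `C=[C:9]=[O:2]` is a three-atom chain of two carbons and one oxygen, with C9 in the middle holding two double bonds, one to the methylene carbon and one to O2. The tert-butyl ketene `CC(C)(C)[CH:5]=[C:6]=O` has a chain of the same kind, with C5 and its two substituents at one end, the unlabelled oxygen at the other, and C6 in the middle holding the two double bonds.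

Each ketene brings a different double bond to the reaction. In the tert-butyl ketene it is the carbon-carbon one, C5-C6; in the parent ketene it is the carbon-oxygen one, C9-O2. Two bonds form, and each joins one molecule to the other: C5-C9 links carbon to carbon, and C6-O2 links the central carbon of the tert-butyl ketene to the oxygen of the parent ketene. C5-C6 drops to a single bond, and C9-O2 drops to a single bond. No bond breaks. Two double bonds stay as drawn: the one between C9 and the methylene carbon, and the one between C6 and its unlabelled oxygen.

The product keeps every atom of both ketenes. New in it is a four-membered ring of C5, C6, O2 and C9, with the methylene group outside the ring on C9 and the carbonyl oxygen outside the ring on C6. C5 is now a stereocentre, drawn with one defined configuration, and bears the tert-butyl group and its hydrogen.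

Both barriers count from the separated molecules, at B3LYP-D3(BJ)/def2-SVP, with geometries and harmonic frequencies of that level, as ideal gases at 298.15 K and 1 atm each; in this class two molecules meet at the saddle point. Added here are the changes in zero-point energy and thermal enthalpy and the entropy term, which is minus the temperature times the change in entropy. 19.5 kcal/mol in electronic energy, 33.8 kcal/mol in free energy: a correction of +14.3 kcal/mol. By itself the entropy term is +13.0 kcal/mol: two molecules that moved freely are one unit at the saddle point, and that motion is now vibration. 272 reactions counted for the class: a median correction of +14.0 kcal/mol, four in five between +13.1 kcal/mol and +14.9 kcal/mol; here it lies inside that range. Adding 14.0 kcal/mol to the electronic barrier of each of these reactions gave the one in free energy to within 0.9 kcal/mol in at least four cases in five: the margin to keep. For this reaction the sum is 33.5 kcal/mol, the computed barrier 33.8 kcal/mol: a gap of 0.3 kcal/mol, inside the margin.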